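`C[CH2:1][CH2:9][CH:6](N)[CH:4]=O`

An amino group and a formyl group sit on C6 of the reactant, `C[CH2:1][CH2:9][CH:6](N)[CH:4]=O`. C4 is the formyl carbon itself, bearing one hydrogen and a double bond to oxygen. The step as drawn is `C[CH2:1][CH2:9][CH:6](N)[CH:4]=O>>N[CH:6]=[CH2:9].C[CH2:1][CH:4]=O`. By its class are meant the steps of two public data sets, computed anew, that share its pattern of bonds formed, broken and changed in order between the same elements.

What else stands at the reacting atoms? C6 bears one hydrogen and is bonded to C9, a methylene carbon. C9 is bonded to C1, a second methylene carbon, and C1 carries the terminal methyl group. The four labelled carbons therefore lie along one unbranched stretch of the chain, in the sequence C4, C6, C9, C1, with C4 and C1 at its two ends.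

Which bonds change? C1-C4 forms, joining the two ends of that stretch. C6-C4 breaks, and the formyl carbon parts from the carbon that bears the amino group. C9-C1 breaks, and the chain parts between its two methylene carbons. C6-C9 rises to a double bond. Every hydrogen stays on its carbon, and the amino group stays on C6.

What do the reacting atoms make at the saddle point? There C1, C4, C6 and C9 form a ring of four atoms.

What is new in the products? One molecule has become two. In the ethenamine `N[CH:6]=[CH2:9]`, the new double bond joins C6 and C9: C6 bears the amino group and one hydrogen, and C9 is a methylene end. In the propanal `C[CH2:1][CH:4]=O`, the new bond joins C1 and C4: C1 bears the methyl group and the formyl carbon.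

Both barriers are electronic energies in the gas phase, counted from the minimum at the reactant end of the path, on geometries from B3LYP-D3(BJ)/def2-SVP. Between B3LYP/def2-SVP and B3LYP-D3(BJ)/def2-SVP this step's barrier moves by +0.1 kcal/mol: from 89.7 kcal/mol to 89.8 kcal/mol. The 413 steps of its class computed alike show -0.5 kcal/mol in the median for that change, eight of ten between -1.3 kcal/mol and +0.1 kcal/mol: this step lies at the upper edge of that span. The class's median move, -0.5 kcal/mol, is small: what counts on a next step of this class computed alike is the allowance: the barrier at B3LYP/def2-SVP with the median added came within 0.8 kcal/mol of the barrier at B3LYP-D3(BJ)/def2-SVP in eight of ten or more of these steps. For this step too the sum came within the allowance: 89.2 kcal/mol, 0.6 kcal/mol from its barrier at B3LYP-D3(BJ)/def2-SVP; taken as it is, the barrier at B3LYP/def2-SVP misses that at B3LYP-D3(BJ)/def2-SVP by 0.1 kcal/mol; this step is itself among the 413 steps counted.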